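`CC(=O)[C:5](C)=[N+:8]=[N-:4].COC(=O)C[C:3]#[CH:7]`

The ring I start from has five atoms, C5, N8, N4, C3 and C7: `CC(=O)[C:5](C)=[N+:8]=[N-:4].COC(=O)C[C:3]#[CH:7]>>COC(=O)C[C:3]1=[CH:7][C@:5](C)(C(C)=O)[N:8]=[N:4]1`. As drawn, from left to right, this step is a 1,3-dipolar cycloaddition of a diazo compound to an alkyne. I take the left side. C5 carries a methyl group and an acetyl group and is joined to N8, and N8 is joined to N4 at the end of the chain. The alkyne has C7 with its hydrogen at one end and C3 at the other, and C3 carries the methylene group that leads to the ester group. Now the right side. C5-C7 forms. N4-C3 forms. That makes two new bonds and closes a five-membered ring. C5-N8 drops to a single bond. C7-C3, triple on the left, is double on the right.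

I take this step as one saddle point. How high is its barrier? How many numbers can that one point carry? From which zero do I count? I settle the convention now: unless something else is named, barriers are counted from the separated molecules and given in electronic energy, in the gas phase, at ωB97M-V/def2-TZVP//B3LYP-D3(BJ)/def2-SVP. For this saddle point the calculation gives a barrier of 13.7 kcal/mol at ωB97M-V/def2-TZVP//B3LYP-D3(BJ)/def2-SVP in the gas phase, in electronic energy, above the separated molecules.

I move to the next kind of energy. Zero-point energy comes in, and I write down a barrier of 14.8 kcal/mol at ωB97M-V/def2-TZVP//B3LYP-D3(BJ)/def2-SVP in the gas phase, in electronic energy with zero-point energy, above the separated molecules. Enthalpy is next, and I note a barrier of 14.1 kcal/mol at ωB97M-V/def2-TZVP//B3LYP-D3(BJ)/def2-SVP in the gas phase, in enthalpy, above the separated molecules.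

The free energy of activation is the free energy of the saddle point minus that of the starting state, at a chosen temperature and standard state. For this step I record a barrier of 28.8 kcal/mol at ωB97M-V/def2-TZVP//B3LYP-D3(BJ)/def2-SVP in the gas phase, in free energy (harmonic, 1 atm), above the separated molecules. The low modes get their own treatment, and I note a barrier of 29.1 kcal/mol at ωB97M-V/def2-TZVP//B3LYP-D3(BJ)/def2-SVP in the gas phase, in free energy (low modes after Grimme, 1 atm), above the separated molecules. Now the standard state. The harmonic treatment has a barrier of 26.9 kcal/mol at ωB97M-V/def2-TZVP//B3LYP-D3(BJ)/def2-SVP in the gas phase, in free energy (harmonic, 1 M), above the separated molecules. The treatment after Grimme has a barrier of 27.3 kcal/mol at ωB97M-V/def2-TZVP//B3LYP-D3(BJ)/def2-SVP in the gas phase, in free energy (low modes after Grimme, 1 M), above the separated molecules.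

Now the zero. So far I have counted from the separated molecules. The two partners also form a complex, and that minimum stands at the reactant end of the path. From it I get a barrier of 21.1 kcal/mol at ωB97M-V/def2-TZVP//B3LYP-D3(BJ)/def2-SVP in the gas phase, in electronic energy, above the complex of the two partners. I also write down a barrier of 24.5 kcal/mol at ωB97M-V/def2-TZVP//B3LYP-D3(BJ)/def2-SVP in the gas phase, in free energy (harmonic, 1 M), above the complex of the two partners. How far apart do the two zeros lie? Counted from the complex of the two partners the barrier in electronic energy at B3LYP-D3(BJ)/def2-SVP in the gas phase is 10.2 kcal/mol higher than counted from the separated molecules. One caution: in a basis of this size each partner borrows the other's basis functions once the two are close, which lowers the complex and the transition state by a few kcal/mol against the separated molecules (basis-set superposition).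

Where does the step lead? The ring closure has a reaction energy of -39.9 kcal/mol at B3LYP-D3(BJ)/def2-SVP in the gas phase, in electronic energy, between the minima at the two ends of the path. It also has a reaction energy of -45.6 kcal/mol at ωB97M-V/def2-TZVP//B3LYP-D3(BJ)/def2-SVP in the gas phase, in electronic energy, between the minima at the two ends of the path.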